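`C[C:7](C)=[S+:6][O-:5].O=C/[CH:1]=[CH:2]/C(F)(F)F`

The ring of atoms in which the bonds change, C7, S6, O5, C1 and C2, has five members at the saddle point of the step `C[C:7](C)=[S+:6][O-:5].O=C/[CH:1]=[CH:2]/C(F)(F)F>>C[C:7]1(C)[S:6][O:5][C@H:1](C=O)[C@H:2]1C(F)(F)F`. The step drawn here, read from left to right, is a 1,3-dipolar cycloaddition of a sulfine (a thiocarbonyl oxide) to an alkene. The sulfine `C[C:7](C)=[S+:6][O-:5]` has two methyl groups on C7, which is double-bonded to S6. S6 bears a formal positive charge and is singly bonded to O5, which bears a formal negative charge. The alkene `O=C/[CH:1]=[CH:2]/C(F)(F)F` has one hydrogen on each of its two carbons; C1 also bears a formyl group and C2 a trifluoromethyl group, and these two groups stand trans across the double bond. Two bonds form: C7-C2 joins the sulfine carbon to the alkene carbon that bears the trifluoromethyl group, and O5-C1 joins the sulfine oxygen to the alkene carbon that bears the formyl group. C7-S6 drops to a single bond, and C2-C1 drops to a single bond. The product `C[C:7]1(C)[S:6][O:5][C@H:1](C=O)[C@H:2]1C(F)(F)F` is a neutral five-membered ring in which C1 and C2 are new stereocentres. The saddle point considered here is endo, with the formyl group s-trans to the reacting C2-C1 double bond. Both barriers count from the separated molecules, at B3LYP-D3(BJ)/def2-SVP in the gas phase, with geometries and harmonic frequencies of that level; in this class two molecules meet at the saddle point. Vibrations keep half a quantum each even at absolute zero: the zero-point energy; its change on the way to the saddle point goes into the barrier. In electronic energy the barrier is 10.1 kcal/mol, with zero-point energy 11.5 kcal/mol: this step's correction comes to +1.4 kcal/mol. Four in five of 491 counted steps of the class show a correction from +1.3 kcal/mol to +1.8 kcal/mol, median +1.5 kcal/mol; this step's correction lies inside that range. With only the electronic barrier of a further step in hand: add 1.5 kcal/mol, keep 0.3 kcal/mol as margin; at least four of five counted steps lay inside. Here: 10.1 kcal/mol plus 1.5 kcal/mol makes 11.6 kcal/mol, against 11.5 kcal/mol computed: 0.1 kcal/mol apart, inside the margin. The def2-SVP basis is too small for the bonds of oxidised sulfur. On the same geometries the more reliable ωB97M-V/def2-TZVP gives this step an electronic barrier of 22.3 kcal/mol.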